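The bonds to make and break are all in this drawing: `FC(F)(F)/[CH:4]=[CH:6]/[CH:5]=[CH2:1].CN(C)C(=O)[C:8]#[CH:2]>>CN(C)C(=O)[C:8]1=[CH:2][CH2:1][CH:5]=[CH:6][C@H:4]1C(F)(F)F`. Two bonds have to be made: C1-C2 forms at one end of the diene and C4-C8 forms at the other. No bond has to break outright. The rest of the change sits in the multiple bonds: C1-C5 drops to a single bond, C6-C4 drops to a single bond, and C5-C6 rises to a double bond. The triple bond C2-C8 ends up as a double bond. The product is a six-membered ring, with the trifluoromethyl group on C4 and the dimethylamide group on C8.

The step drawn here, read from left to right, is a Diels-Alder reaction with an alkyne as the dienophile. Turning an acyl group about its bond to the alkyne carbon can give more than one saddle point, and only one of them is given here, so its barrier is not shown to be the lowest; a check of eight reactions of amide, aldehyde, trifluoromethyl ketone and diester alkynes (b3lyp-d3bj with def2-svp, up to five starts each) found two to four, the two lowest about the same in height on six, close on two.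

The saddle point and the minima on both sides were optimised at B3LYP-D3(BJ)/def2-SVP, and each of the other levels here is a single point on those structures. At that saddle point the reacting atoms form a ring of six atoms. Two questions come to my mind when I read a barrier for a step like this. How high is this one? And how far does the figure differ from one level to the next?

What follows is electronic energy at B3LYP-D3(BJ)/def2-SVP in the gas phase, with each barrier counted from the separated molecules, wherever nothing else is named. The calculation starts from a barrier of 11.8 kcal/mol above the separated molecules, in electronic energy at B3LYP-D3(BJ)/def2-SVP in the gas phase. On the same structures, the first single point has a barrier of 14.8 kcal/mol above the separated molecules, in electronic energy at M06-2X/6-31G(d)//B3LYP-D3(BJ)/def2-SVP in the gas phase. The second single point brings a barrier of 17.5 kcal/mol above the separated molecules, in electronic energy at M06-2X/6-311+G(d,p)//B3LYP-D3(BJ)/def2-SVP in the gas phase. Moving on to the third, I read a barrier of 14.8 kcal/mol above the separated molecules, in electronic energy at PBE0-D3(BJ)/def2-TZVP//B3LYP-D3(BJ)/def2-SVP in the gas phase. The fourth comes out as a barrier of 16.3 kcal/mol above the separated molecules, in electronic energy at ωB97X-D/def2-SVP//B3LYP-D3(BJ)/def2-SVP in the gas phase.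

Now the other end of the step: how much energy separates the starting molecules from the ring? The geometry's own level has a reaction energy that comes to -69.2 kcal/mol between the separate, relaxed molecules of the two sides, in electronic energy at B3LYP-D3(BJ)/def2-SVP in the gas phase. The first single point has a reaction energy that comes to -71.7 kcal/mol between the separate, relaxed molecules of the two sides, in electronic energy at M06-2X/6-31G(d)//B3LYP-D3(BJ)/def2-SVP in the gas phase. The second has a reaction energy that comes to -66.0 kcal/mol between the separate, relaxed molecules of the two sides, in electronic energy at M06-2X/6-311+G(d,p)//B3LYP-D3(BJ)/def2-SVP in the gas phase. For the third, the figure is a reaction energy that comes to -70.6 kcal/mol between the separate, relaxed molecules of the two sides, in electronic energy at PBE0-D3(BJ)/def2-TZVP//B3LYP-D3(BJ)/def2-SVP in the gas phase. For the fourth, it is a reaction energy that comes to -75.7 kcal/mol between the separate, relaxed molecules of the two sides, in electronic energy at ωB97X-D/def2-SVP//B3LYP-D3(BJ)/def2-SVP in the gas phase.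

Back to the barrier, then, and to the gap between each single point and the level that found the structures. How wide is that gap in each case? For the first single point, set against B3LYP-D3(BJ)/def2-SVP, M06-2X/6-31G(d)//B3LYP-D3(BJ)/def2-SVP raises the barrier, counted from the separated molecules, by 3.0 kcal/mol; both barriers are in electronic energy in the gas phase. With the second, set against B3LYP-D3(BJ)/def2-SVP, M06-2X/6-311+G(d,p)//B3LYP-D3(BJ)/def2-SVP raises the barrier, counted from the separated molecules, by 5.7 kcal/mol; both barriers are in electronic energy in the gas phase. Turning to the third, set against B3LYP-D3(BJ)/def2-SVP, PBE0-D3(BJ)/def2-TZVP//B3LYP-D3(BJ)/def2-SVP raises the barrier, counted from the separated molecules, by 3.0 kcal/mol; both barriers are in electronic energy in the gas phase. And for the fourth, set against B3LYP-D3(BJ)/def2-SVP, ωB97X-D/def2-SVP//B3LYP-D3(BJ)/def2-SVP raises the barrier, counted from the separated molecules, by 4.5 kcal/mol; both barriers are in electronic energy in the gas phase.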